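`C[C:2](C)=[N:4][NH:5][NH:1][OH:9]`

Five atoms make up the ring in which the bonds change at the saddle point: C2, N4, N5, N1 and O9. The starting material is `CC(C)=NNNO`, with labels `C[C:2](C)=[N:4][NH:5][NH:1][OH:9]`. Its chain runs from the carbon that bears two methyl groups, C2, through a double bond to N4, then on by single bonds to N5, N1 and the hydroxyl oxygen O9. The product is `C[C:2](C)([OH:9])/[N:4]=[NH+:5]\[NH-:1]`. There the hydroxyl group stands on C2, N5 carries a formal positive charge and N1 a formal negative one.

Reading the two drawings side by side gives the list of changes. C2-O9 forms. N1-O9 breaks. C2-N4 drops to a single bond, and N5-N4 rises to a double bond. The hydroxyl group leaves one end of the chain and arrives at the other end, and the hydrogens on N5 and N1 stay where they are.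

The saddle point and the minima on both sides of it were optimised at B3LYP-D3(BJ)/def2-SVP; each further level is a single point on those structures. How high is the barrier for this hydroxyl shift, and what does each level say about it? How does the product end of the path compare in energy with the reactant end?

A word on conventions comes in at this point: unless something else is named, an energy here is an electronic energy at B3LYP-D3(BJ)/def2-SVP in the gas phase, and a barrier is counted from the minimum at the reactant end of the path.

For the climb to the saddle point, keeping the structures of the saddle point and of the minima on both sides as B3LYP-D3(BJ)/def2-SVP gave them, the barrier in electronic energy above the minimum at the reactant end of the path in the gas phase is 45.9 kcal/mol at B3LYP-D3(BJ)/def2-SVP, 48.2 kcal/mol at B3LYP/def2-SVP, 55.0 kcal/mol at M06-2X/def2-TZVP and 50.9 kcal/mol at ωB97M-V/def2-TZVP.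

The reaction energies are a separate matter. The geometry's own level yields a -23.4 kcal/mol reaction energy in electronic energy between the minima at the two ends of the path at B3LYP-D3(BJ)/def2-SVP in the gas phase. Next in line stands a -21.8 kcal/mol reaction energy in electronic energy between the minima at the two ends of the path at B3LYP/def2-SVP//B3LYP-D3(BJ)/def2-SVP in the gas phase. Then comes a -21.1 kcal/mol reaction energy in electronic energy between the minima at the two ends of the path at M06-2X/def2-TZVP//B3LYP-D3(BJ)/def2-SVP in the gas phase. The fourth value is a -20.3 kcal/mol reaction energy in electronic energy between the minima at the two ends of the path at ωB97M-V/def2-TZVP//B3LYP-D3(BJ)/def2-SVP in the gas phase.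

Now the shifts of the barrier, level by level in that same order. Set against B3LYP-D3(BJ)/def2-SVP, B3LYP/def2-SVP//B3LYP-D3(BJ)/def2-SVP raises the barrier, counted from the minimum at the reactant end of the path, by 2.3 kcal/mol, both in electronic energy in the gas phase. Set against B3LYP-D3(BJ)/def2-SVP, M06-2X/def2-TZVP//B3LYP-D3(BJ)/def2-SVP raises the barrier, counted from the minimum at the reactant end of the path, by 9.1 kcal/mol, both in electronic energy in the gas phase. Set against B3LYP-D3(BJ)/def2-SVP, ωB97M-V/def2-TZVP//B3LYP-D3(BJ)/def2-SVP raises the barrier, counted from the minimum at the reactant end of the path, by 5.1 kcal/mol, both in electronic energy in the gas phase.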